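Step to keep in my head: `c1ccc2C(N(C(c2c1)=O)CN[c:6]1c(O)nc(CC)[c:8](C)[cH:9]1)=O.[CH3:2]>>C(N1C(c2c(cccc2)C1=O)=O)N[C:6]1[C@H:9]([CH3:2])[C:8](C)C(CC)=NC=1O`.

First thought on seeing the structures: the forecaster reasoned that the methyl radical would add to C9, an unsubstituted ring carbon, and that the adduct would be a non-aromatic radical delocalized from C8 across to C6. It reasoned that no bond would break and that the new sigma bond should offset the lost aromatic stabilization. The step should therefore be exothermic with an early transition state.

For the height of the barrier, the forecaster judged that a small, reactive radical should behave as in additions to benzene-like rings. The forecaster expected little polar help from the hydroxyl group, the amino nitrogen on C6 and the alkyl groups. The forecaster expected these substituents to stabilize the delocalized radical somewhat. It reasoned that the ring nitrogen and the hydroxyl group should reduce the aromatic penalty slightly. The forecaster pictured the radical approaching perpendicular to the ring, so the groups on C6 and C8 should hinder it only mildly. Any weak attraction between the radical and the large substrate should trim the barrier slightly. An early transition state should also leave the forming C9-C2 bond long compared with the finished bond.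

As drawn, the step is an addition of a small carbon radical to a carbon of a six-membered aromatic ring.

Reading the drawing again: one bond forms, C9-C2. On the product side C9 is a saturated ring carbon with one hydrogen and the new methyl group, and the radical centre is drawn on C8.

Both geometries and energies were produced by OrbMol v2 (a neural network potential).

Convention for these notes: gas-phase electronic energy is meant, measured from the separated molecules.

How high is the climb? This addition comes out with an 8.0 kcal/mol barrier. The blind forecast of 8.0 kcal/mol for the barrier was right to the printed digit. The path began from a single initial conformer.

For the energy of the whole step, the computation yields a -16.3 kcal/mol reaction energy between the separated, relaxed molecules of the two sides.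

Geometry next, beginning with the two ring bonds around C9. The substrate side shows C9-C8 of length 1.40 Å at the path's reactant end beside C6-C9 at 1.38 Å at the path's start. The saddle point has C9-C8 of length 1.43 Å at the transition state beside C6-C9 measuring 1.41 Å at the saddle point. The optimised adduct has C9-C8 at 1.51 Å at the product end of the path beside C6-C9 measuring 1.49 Å at the product end of the path.

Now the new bond, where the adduct shows C9-C2 at 1.55 Å at the product end. The saddle point has a C9-C2 length of 2.18 Å at the transition state. The guess of 2.30 Å for C9-C2 came out 0.12 Å too long. The potential was trained to match ωB97M-V with def2-TZVPD. The energy of the separated reactants was raised by four tenths of a kcal/mol, to agree with DFT on related steps.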